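Which groups sit on the reacting atoms? Read them off the drawing, `[H]/N=C\[O:1][C:5](=[CH2:4])[CH:6](C)C>>[H]/N=C\[O+:1]=[C-:5]/[CH2:4][CH:6](C)C`: C5 carries O1, the methylene end C4 through a double bond, and the branched carbon C6 with its two methyl groups. In this step a carbon-carbon bond forms, a carbon-carbon bond breaks, a carbon-oxygen single bond becomes a double bond and a carbon-carbon double bond becomes a single bond; the steps of its class, steps that start from one molecule, taken from a public data set and computed anew, all share this pattern of bonds between the same elements. The class takes in which changing bonds share an atom and leaves out all else in a structure; in size the members go up to 10 non-hydrogen atoms.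

What is the reactant, then? It is an open chain: O1 joins C5 to a carbon that carries one hydrogen and a double bond to a nitrogen, and that nitrogen bears a hydrogen. C4 bears two hydrogens, C6 bears one, and C5 bears none. Which atoms change partners? You take C6 with its two methyl groups off C5 and put it on C4: C6-C5 breaks and C6-C4 forms. C5-C4 drops to a single bond, and C5-O1 rises to a double bond. What shape do the reacting atoms take at the saddle point? There C4, C5 and C6 form a three-membered ring, and O1 lies outside it. What is new in the product? C4 is now a methylene between C5 and C6, C5 has O1 and C4 as its two neighbours and a formal negative charge, and O1 bears a formal positive charge.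

Gas phase, electronic energies, barriers from the minimum at the reactant end of the path; the geometries come from B3LYP-D3(BJ)/def2-SVP. 88.1 kcal/mol at B3LYP-D3(BJ)/def2-SVP, 85.3 kcal/mol at ωB97M-V/def2-TZVP: this step's barrier moves by -2.8 kcal/mol between the two. For that change the class's median is -2.7 kcal/mol over 73 steps computed alike; eight of ten lie between -4.4 kcal/mol and -0.3 kcal/mol; this step lies inside that span. The barrier at ωB97M-V/def2-TZVP of a next step computed alike is estimated by its barrier at B3LYP-D3(BJ)/def2-SVP with the class's median added, give or take 2.4 kcal/mol: in the class itself that held for eight of ten or more of the steps. This step's own barriers, 88.1 kcal/mol at B3LYP-D3(BJ)/def2-SVP and 85.3 kcal/mol at ωB97M-V/def2-TZVP, differ by 2.8 kcal/mol; once the median is added the distance is 0.1 kcal/mol (the sum: 85.4 kcal/mol): within the allowance. This step belongs to the 73 steps counted.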